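Both reactions share one azide and one pair of new bonds, drawn here for the cyanomethyl member: `N#Cc1ccc([N:7]=[N+:1]=[N-:6])cc1.C[C:8](CC#N)=[CH2:2]>>C[C@@:8]1(CC#N)[N:6]=[N:1][N:7](c2ccc(C#N)cc2)[CH2:2]1`. In each, N7-C2 and N6-C8 form, the three nitrogens of the azide join C2 and C8 in a ring of five atoms, and a methyl group stays on C8. One thing differs: the second group on C8. The trifluoroacetyl member has the partner `C=C(C)C(=O)C(F)(F)F`, and a trifluoroacetyl group stands where the cyanomethyl group stood. That group sits directly on an atom that gains a bond.

What has to be known? Does this one change touch the barrier at all, and by how much? Does it reach only the bond at C8, or also the bond at the other end of the alkene? Energies need a convention. Unless something else is named, an energy here is an electronic energy at ωB97M-V/def2-TZVP on geometries from B3LYP-D3(BJ)/def2-SVP in the gas phase and a barrier is counted from the separated molecules. In the calculation, from the trifluoroacetyl member to the cyanomethyl member the barrier in electronic energy above the separated molecules at ωB97M-V/def2-TZVP//B3LYP-D3(BJ)/def2-SVP in the gas phase goes up by 2.7 kcal/mol, from 16.5 kcal/mol to 19.2 kcal/mol.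

A gap between two barriers leaves the bonds themselves unexamined, and each transition state has to be inspected. Two terms need fixing for that. Bond orders are Wiberg bond orders in the IAO basis and charges are IAO charges, at B3LYP-D3(BJ)/def2-SVP.

How far have the new bonds come at each saddle point? The calculation finds that the mean share of their change in bond order that the two forming bonds have made at the transition state of the trifluoroacetyl member, 36%, and that at the transition state of the cyanomethyl member, 35%, are about the same. As for the position on the path, the transition state is early in both members. How evenly do the two bonds change? Here the synchronicity at the transition state of the cyanomethyl member, 0.97, is larger than that at the transition state of the trifluoroacetyl member, 0.86.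

Next, the atoms. The change was made on C8, and the question belongs there. What charge does that atom carry? The charge on C8 at the transition state of the cyanomethyl member, 0.03 e, is more positive than that at the transition state of the trifluoroacetyl member, -0.05 e. And its partner in N6-C8? The charge on N6 at the transition state of the trifluoroacetyl member, -0.12 e, is more positive than that at the transition state of the cyanomethyl member, -0.16 e. Has anything reached the other new bond, N7-C2? At its carbon end, the charge on C2 at the transition state of the cyanomethyl member, -0.25 e, is more negative than that at the transition state of the trifluoroacetyl member, -0.21 e, and at its nitrogen end, the charge on N7 at the transition state of the trifluoroacetyl member, -0.14 e, is more positive than that at the transition state of the cyanomethyl member, -0.17 e.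

Where does each step end, once the ring has closed? Computed from relaxed molecules, the reaction energy in electronic energy between the separate, relaxed molecules of the two sides at ωB97M-V/def2-TZVP//B3LYP-D3(BJ)/def2-SVP in the gas phase for the cyanomethyl member, -32.5 kcal/mol, is lower than that for the trifluoroacetyl member, -26.8 kcal/mol. What do the two barriers come to with the method that supplied the geometries? With that method, the barrier in electronic energy above the separated molecules at B3LYP-D3(BJ)/def2-SVP in the gas phase for the cyanomethyl member, 12.8 kcal/mol, is higher than that for the trifluoroacetyl member, 10.4 kcal/mol.

One question is left for a sceptic to put to this pair. Does the charge on N6 at the transition state go along with the barrier here?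

In this pair the lower barrier in electronic energy above the separated molecules at ωB97M-V/def2-TZVP//B3LYP-D3(BJ)/def2-SVP in the gas phase goes with the less negative charge on N6 at the transition state.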